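`C[c:7]1[cH:5][cH:1]c(=O)o[cH:8]1.CC(C)(C)[C:6]#[CH:9]>>CC(C)(C)[C:6]1=[CH:9][C@@H:1]2C(=O)O[C@H:8]1[C:7](C)=[CH:5]2`

`C[c:7]1[cH:5][cH:1]c(=O)o[cH:8]1.c1coc([C:6]#[CH:9])c1>>C[C:7]1=[CH:5][C@@H:1]2C(=O)O[C@H:8]1[C:6](c1ccco1)=[CH:9]2`

Taken from left to right as drawn, the one reaction is a Diels-Alder reaction of a 2-pyrone with an alkyne and so is the other.

Notes to self. Same in both reactions: the left-hand side holds one pyrone, `C[c:7]1[cH:5][cH:1]c(=O)o[cH:8]1`, a six-membered ring running C1, C5, C7, C8, the ring oxygen and the carbonyl carbon, with a methyl group on C7. Its partner is a terminal alkyne: C9 carries hydrogen, C6 carries the group that varies. The tert-butyl member takes `C#CC(C)(C)C`, the 2-furyl member `C#Cc1ccco1`.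

The right-hand side is one bicyclic lactone in each case: `C[C:7]1=[CH:5][C@@H:1]2[CH:9]=[C:6](C(C)(C)C)[C@H:8]1OC2=O` for the tert-butyl member, `C[C:7]1=[CH:5][C@H:1]2[CH:9]=[C:6](c3ccco3)[C@@H:8]1OC2=O` for the 2-furyl member. C1 and C8 are the bridgeheads. Two bonds are new, C1-C9 and C8-C6. In the drawing, no two atoms bonded on the left-hand side have lost their link on the right-hand side; the changes among those atoms are in bond multiplicity. C1-C5 drops to a single bond, C7-C8 drops to a single bond, C5-C7 rises to a double bond, and C9-C6, triple on the left-hand side, is double on the right-hand side.

The one group changed is the one on C6: tert-butyl in one member, 2-furyl in the other. On both sides it stands directly on an atom whose bonds change: C6 is an alkyne carbon on the left-hand side and, on the right-hand side, a double-bond carbon bonded to C8 and C9. The tert-butyl group is attached through its quaternary carbon, the 2-furyl group through the furan carbon next to the furan oxygen.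

Lower means more negative or less positive, and a lower member is named only where the two differ by more than 1.0 kcal/mol; either member's reaction energy is a difference between the separate, relaxed molecules of the two sides: right-hand side less left-hand side; the level B3LYP-D3(BJ)/def2-SVP and the gas phase are common to the four reaction energies; the four numbers rest on the structures optimised at B3LYP-D3(BJ)/def2-SVP, on which the harmonic frequencies are computed at the same level; the zero-point-corrected energy of a molecule is its electronic energy together with what its harmonic vibrations hold at absolute zero.

In electronic energy the reaction energy of the tert-butyl member is -39.0 kcal/mol and that of the 2-furyl member -41.7 kcal/mol: the 2-furyl member is lower in reaction energy by 2.7 kcal/mol.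

Taken in the zero-point-corrected energy, the reaction energy is -34.6 kcal/mol in the tert-butyl member's case and -37.4 kcal/mol in the 2-furyl member's: a difference of 2.8 kcal/mol, and the 2-furyl member lies lower.

The 2-furyl member's reaction energy less the tert-butyl member's equals the energy of an exchange on paper, in which the 2-furyl member's reaction runs forwards and the tert-butyl member's backwards.

As the kind of energy changes, the tert-butyl member's reaction energy shifts by +4.4 kcal/mol, the 2-furyl member's by +4.3 kcal/mol; the difference reads -2.7 kcal/mol in electronic energy and -2.8 kcal/mol in the zero-point-corrected energy and so changes by 0.1 kcal/mol.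

From 315 reactions of this class 533 pairs were formed and counted: a reaction energy shifts by 4.2 kcal/mol in the median, a difference by 0.2 kcal/mol (sizes only); eight in ten differences change by 0.6 kcal/mol at most; 414 pairs can be ranked in electronic energy, and in the zero-point-corrected energy the ranking is unchanged in 393, reversed in none and lost, as too close, in 21; that count includes this pair.

On a further pair from this class, estimate the difference in the zero-point-corrected energy by the one in electronic energy; eight times out of ten the two lie within 0.6 kcal/mol; the lower member stays the lower in 393 of 414 pairs that can be ranked; single reaction energies are shifted at least twice as much, 4.2 kcal/mol against 0.2 kcal/mol in the median; the counts compare one setting with the other and give no verdict on the harmonic treatment.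

This pair's own difference changes by 0.1 kcal/mol between the two settings, within the rule's 0.6 kcal/mol; the 2-furyl member stays the lower member, in electronic energy and in the zero-point-corrected energy.

How often such an estimate holds was counted on some computed cases of the class; for further cases it may hold less often.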